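`COC(=O)c1ccc(/[C:4]([CH3:9])=[CH:1]/[CH:6]=[O:2])cc1>>COC(=O)c1ccc([C:4](=[CH2:9])/[CH:1]=[CH:6]\[OH:2])cc1`

`CC/[C:4]([CH3:9])=[CH:1]/[CH:6]=[O:2]>>CC[C:4](=[CH2:9])/[CH:1]=[CH:6]\[OH:2]`

The two reactions shown share their class: either one, taken from left to right as drawn, is a [1,5] sigmatropic shift of hydrogen from a methyl group, cis to the carbonyl group, to the oxygen of an enone or enal, giving a dienol.

In the 4-(methoxycarbonyl)phenyl member and the ethyl member alike, the atoms whose bonds change are the same six: C9, C4, C1, C6, O2 and H9. The left-hand side of each reaction is an enal, with O2 on the aldehyde carbon C6, then C1, then C4, which bears the methyl carbon C9 with H9 among its hydrogens. The right-hand side of each is a dienol, with the former H9 on O2 and a methylene end at C9. The right-hand side has a new bond, O2-H9, and C9-H9 is lost. C9-C4 rises to a double bond, C4-C1 drops to a single bond, C1-C6 rises to a double bond, and C6-O2 drops to a single bond.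

The one group changed from member to member is the group on C4: a 4-(methoxycarbonyl)phenyl group in the one, an ethyl group in the other. On both sides of each reaction that group stands directly on C4, an atom whose bonds change. In the 4-(methoxycarbonyl)phenyl member a ring carbon makes the bond to C4, and the ester group sits at the opposite ring position, further off. In the ethyl member the methylene carbon of the group makes that bond, and its methyl carbon stands one atom further off.

The same structures, those optimised in the gas phase, are used in both media; right-hand side less left-hand side, taken between the reactant and the product, each at its lowest located minimum: that is either member's reaction energy; two reaction energies within 1.0 kcal/mol of each other are too close to call; otherwise the more negative one is named as the lower; the level B3LYP-D3(BJ)/def2-SVP and electronic energy are common to the four reaction energies.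

The 4-(methoxycarbonyl)phenyl member has a reaction energy of 8.9 kcal/mol in the gas phase, the ethyl member one of 10.7 kcal/mol; the difference comes to 1.8 kcal/mol, and the lower value belongs to the 4-(methoxycarbonyl)phenyl member.

The reaction energies in a conductor-like polarizable continuum model of acetonitrile are 9.8 kcal/mol (the 4-(methoxycarbonyl)phenyl member) and 11.5 kcal/mol (the ethyl member); the two differ by 1.7 kcal/mol, with the 4-(methoxycarbonyl)phenyl member the lower.

The ethyl member's reaction energy less the 4-(methoxycarbonyl)phenyl member's equals the energy of an exchange on paper, in which the ethyl member's reaction runs forwards and the 4-(methoxycarbonyl)phenyl member's backwards.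

Between the gas phase and the conductor-like model of acetonitrile the shifts in reaction energy are +0.9 kcal/mol for the 4-(methoxycarbonyl)phenyl member, +0.8 kcal/mol for the ethyl member: the difference goes from +1.8 kcal/mol to +1.7 kcal/mol, a change of 0.1 kcal/mol.

The count for this class covers 75 pairs built from 67 reactions: the median sizes are 0.8 kcal/mol for the shift of a reaction energy and 0.2 kcal/mol for the change of a difference; in eight pairs out of ten the change stays at 0.5 kcal/mol or less; ranking is possible in the gas phase for 44 pairs: in the conductor-like model of acetonitrile the ranking comes out the same in 42, opposite in none, too close to call in 2; this pair is part of that count.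

If the pair is a new one of this class, take the difference as it stands in the gas phase and use that value in the conductor-like model of acetonitrile: eight pairs out of ten stay within 0.5 kcal/mol; of the 44 ranked pairs the ranking survives in 42; the 0.2 kcal/mol of a difference compares with 0.8 kcal/mol for a reaction energy on its own: at least double; the accuracy of the continuum model is not what these counts test.

Held against that rule, this pair's difference changes by 0.1 kcal/mol, within the rule's 0.5 kcal/mol; the 4-(methoxycarbonyl)phenyl member stays the lower member, in the gas phase and in the conductor-like model of acetonitrile.

How often such an estimate holds was counted on some computed cases of the class; for further cases it may hold less often.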